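Start and end carry the same drawing, `c1ccccc1CCSCc1c[n:4][c:8]2[c:2]([cH:5]c(cn21)C)-[n:1]1[cH:6]cc2ccc[cH:10][c:7]12`, and every bond stays in place across the step. The thioether chain with its phenyl end stays on the five-membered ring of the fused imidazole and pyridine system, and the methyl stays on the six-membered ring of that system. The moving part is N1-C2, which joins the indole nitrogen to a carbon of that six-membered ring. The motion is the passage of two linked aromatic rings through a common plane. Of the four atoms beside the axis, C8 belongs to a fused ring, C5 bears a hydrogen, C7 belongs to a fused ring and C6 bears a hydrogen. In the flat form C7 lines up with C5, and C6 with C8. The figures further down all come from one place. The neural network potential OrbMol v2 provided both energies and geometries.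

The forecaster read the moving part as an aryl group on an indole nitrogen and judged the turn an easy one, because the bond had only modest double-bond character and no large group stood beside it. In the flat form the forecaster put the main cost at the side where H10 pointed almost straight at H5, a real but soft hydrogen–hydrogen clash. The forecaster reckoned that the five-membered ring at N1 would splay its substituents outward and that both rings could bend a little in their plane to ease that contact. The other side looked favourable, since the polarised H6 pointed towards the lone pair of N4 in a weak attraction, though the fused five-membered ring held N4 somewhat away. Flatness also let the lone pair of the indole nitrogen share a little with the electron-poor bicyclic ring, which helped further. On those grounds the forecaster pictured a minimum less twisted than a simple phenyl on indole, with a low barrier through the flat form. The distant thioether chain and ring methyl were given essentially no part.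

Here is what the calculation gave. The potential was trained to match ωB97M-V/def2-TZVPD. The geometry comes first. The twist about N1-C2 moves from about 35° in the starting form to 3° at the top of the barrier and to about 35° in the final form. On the twist at the start the forecaster said 43°, which is about 8° too wide. One contact sits on each side of the axis. Where C7 passes C5, H10···H5 closes to 1.69 Å at the top of the barrier. Where C6 passes C8, H6···N4 closes to 2.04 Å at the top of the barrier. The frame around the moving part comes next. At the top of the barrier the torsion angle C7-N1-C2-C8 comes to -175°. N1-C2 goes from 1.40 Å through 1.41 Å at the top of the barrier to 1.40 Å. The angle N1-C2-C5 goes from 122° through 123° at the top of the barrier to 123°. Energies come last. Barriers start from the first minimum, in gas-phase electronic energy. The turn passes over a saddle point 4.5 kcal/mol above the start. The barrier is that of a single starting conformer. The guess for the barrier, 1.6 kcal/mol, came out 2.9 kcal/mol too low. The end minus the start is 0.4 kcal/mol, too little to call one the lower. The passage with C7 facing C8 was not computed.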